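What does the path look like that takes these two molecules to the ring?

Let us begin at the reactant end, with both molecules as drawn and every reacting atom labelled: `C[C-:3](C)[N+:4]#[CH:7].CN(C)C(=O)[C:8]#[N:5]>>CN(C)C(=O)[C:8]1=[N:5][C:3](C)(C)[N:4]=[CH:7]1`. Take the molecule with the formal charges. Its reacting atoms are C3, N4 and C7. C3 carries the formal negative charge and two methyl groups, N4 carries the formal positive charge, and C7 holds one hydrogen and is joined to N4 by a triple bond. The other molecule has a cyano group, with C8 joined to N5 by a triple bond, and C8 stands on the carbonyl carbon of the dimethylamide group.

Now look across the arrow. The molecule on the right holds a five-membered ring. Going round that ring, the atoms are C8, N5, C3, N4 and C7. Two bonds must form to close it: C7-C8 and C3-N5. Each new bond joins an end of the one molecule to an end of the other: C7 and C3 are the ends of the three-atom chain, C8 and N5 the two ends of the cyano group. The dimethylamide group stays on C8 and the two methyl groups stay on C3, both outside the ring.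

The step drawn here, read from left to right, is a 1,3-dipolar cycloaddition of a nitrile ylide to a cyano group.

Now we walk the path, and for that we need two conventions. What follows is electronic energy at B3LYP-D3(BJ)/def2-SVP in the gas phase, with each barrier counted from the complex of the two partners, wherever nothing else is named. By bond order is meant the Wiberg bond order in the IAO basis, by charge the IAO charge.

Keep your eye on two pairs of atoms, C7 with C8 and C3 with N5. In the calculation, the point at 3% of the stretch of the path in which the bonds change has an electronic energy at B3LYP-D3(BJ)/def2-SVP in the gas phase of 4.7 kcal/mol above the complex of the two partners, with 2.69 Å for C7-C8 (bond order 0.07), 2.61 Å for C3-N5 (0.05).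

Where does the transition state lie? The transition state comes at 35% of the stretch of the path in which the bonds change.

How high does it stand? The computed climb comes out as an 8.6 kcal/mol barrier in electronic energy above the complex of the two partners at B3LYP-D3(BJ)/def2-SVP in the gas phase, with a 9.0 kcal/mol barrier in electronic energy above the complex of the two partners at ωB97M-V/def2-TZVP//B3LYP-D3(BJ)/def2-SVP in the gas phase beside it.

How far have the bond changes come there? Judged by how far the bond changes have come at the transition state, 23% on average (under 40% early, over 60% late), the transition state is early; the per cent of the stretch says where it lies on the way, which is another measure. Along the path the bonds change in one stage.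

Look again at C7-C8 and C3-N5. On the computed path, the point at 48% of the stretch of the path in which the bonds change has an electronic energy at B3LYP-D3(BJ)/def2-SVP in the gas phase of 6.3 kcal/mol above the complex of the two partners, with 2.04 Å for C7-C8 (bond order 0.46), 2.24 Å for C3-N5 (0.34).

From here, the path goes on beyond the point at 48% of that stretch: the energy there is still 59.7 kcal/mol above the minimum at the product end of the path. The calculation gives a reaction energy that comes to -53.4 kcal/mol in electronic energy between the minima at the two ends of the path at B3LYP-D3(BJ)/def2-SVP in the gas phase.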